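Student: How much does the barrier for this ring closure depend on the level of theory?

Tutor: Start with the bonds to be made and broken in `C/[N:6]=[CH:4]\[C:8](C)=[CH:3]/C>>C[N:6]1[CH:4]=[C:8](C)[C@H:3]1C`. C3-N6 is the new bond, and it closes the ring. C8-C3 drops to a single bond, C8-C4 rises to a double bond, and C4-N6 drops to a single bond. Nothing breaks outright; three bonds change their order. Now read the open chain from the nitrogen end. N6 carries a methyl group and is doubly bonded to C4. C4 carries a hydrogen and is joined to C8. C8 carries a methyl group and is doubly bonded to C3, and C3 carries a hydrogen and a methyl group. So the two ends of the chain, N6 and C3, are the atoms that meet. No hydrogen moves, and every atom keeps its substituents. In the product, C3 is a stereocentre with four different neighbours. At the saddle point of this step, the reacting atoms form a ring of four atoms.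

That saddle point and the minima on both sides were optimised at B3LYP-D3(BJ)/def2-SVP in the gas phase. Every other level in this answer is a single point on those geometries. Your question therefore splits into three. What does each other level do to the barrier? How high is the barrier at each level? And what becomes of the energy between the two minima?

For the energies, note that barriers are counted from the minimum at the reactant end of the path; unless something else is named they are given in electronic energy, in the gas phase, at B3LYP-D3(BJ)/def2-SVP.

Begin with the dispersion term on its own. At B3LYP-D3(BJ)/def2-SVP, in electronic energy, the D3(BJ) dispersion term moves the barrier, counted from the minimum at the reactant end of the path, by 0.1 kcal/mol, which counts as about the same. Now take a level with another functional and another basis set. Going from B3LYP-D3(BJ)/def2-SVP to M06-2X/def2-TZVP//B3LYP-D3(BJ)/def2-SVP, in electronic energy in the gas phase, raises the barrier, counted from the minimum at the reactant end of the path, by 4.7 kcal/mol. Then comes one more level of that kind. Going from B3LYP-D3(BJ)/def2-SVP to ωB97M-V/def2-TZVP//B3LYP-D3(BJ)/def2-SVP, in electronic energy in the gas phase, raises the barrier, counted from the minimum at the reactant end of the path, by 2.6 kcal/mol.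

Now the barriers themselves, level by level, in the same order. The geometry's own level gives a 61.5 kcal/mol barrier in electronic energy above the minimum at the reactant end of the path at B3LYP-D3(BJ)/def2-SVP in the gas phase. The first single point gives a 61.5 kcal/mol barrier in electronic energy above the minimum at the reactant end of the path at B3LYP/def2-SVP//B3LYP-D3(BJ)/def2-SVP in the gas phase. The second single point has a 66.2 kcal/mol barrier in electronic energy above the minimum at the reactant end of the path at M06-2X/def2-TZVP//B3LYP-D3(BJ)/def2-SVP in the gas phase. The third single point carries a 64.1 kcal/mol barrier in electronic energy above the minimum at the reactant end of the path at ωB97M-V/def2-TZVP//B3LYP-D3(BJ)/def2-SVP in the gas phase.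

Last, compare the open chain with the ring product, again in that order of levels. The geometry's own level gives a reaction energy in electronic energy between the minima at the two ends of the path at B3LYP-D3(BJ)/def2-SVP in the gas phase that comes to 13.5 kcal/mol. The first single point gives a reaction energy in electronic energy between the minima at the two ends of the path at B3LYP/def2-SVP//B3LYP-D3(BJ)/def2-SVP in the gas phase that comes to 12.4 kcal/mol. The second single point has a reaction energy in electronic energy between the minima at the two ends of the path at M06-2X/def2-TZVP//B3LYP-D3(BJ)/def2-SVP in the gas phase that comes to 13.6 kcal/mol. The third single point carries a reaction energy in electronic energy between the minima at the two ends of the path at ωB97M-V/def2-TZVP//B3LYP-D3(BJ)/def2-SVP in the gas phase that comes to 12.6 kcal/mol.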